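Start with the bonds that form and break in this step: `Clc1ccc(SC[C:1](CSc2ccc(Cl)cc2)=[O:4])cc1.[IrH+:7]<-1<-2<-3<-45(<-[cH]6[cH]1[cH]2[cH-]4[cH]63)<-[NH2:5]CC[N:6]5S(=O)(C)=O>>Clc1ccc(SC[CH:1](CSc2ccc(Cl)cc2)[OH:4])cc1.[Ir+:7]<-1<-2<-3<-45([N:6](S(=O)(=O)C)CC[NH:5]5)<-[cH]5[cH]4[cH-]1[cH]3[cH]52`. As the drawing has it, C1-H7 and O4-H5 form, and Ir7-H7 and N5-H5 break. What happens here is the reduction of a carbonyl group by an iridium hydride and the amine bound beside it. What sits on the metal? The ligands of Ir7 at the start include cyclopentadienyl and a mesylated ethylenediamine. You can read the rest off the drawing: H7 is bonded to Ir7, H5 sits on the amine N5, and the mesyl group sits on N6. The geometries and energies rest on OrbMol v2 (a neural network potential). The partner is a ketone whose C1 lies between methylene groups, each bearing a sulfur on a chlorophenyl ring. The whole is neutral, as the charges drawn on the metal and on its ring cancel. At the start and at the end the two molecules lie together as a single complex.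

The forecaster was given the structures, the type of step, the method and a remark on the start, but no number. The forecaster pictured one concerted, outer-sphere delivery, with the carbonyl over the edge formed by the metal hydride and the amine, H7 going to C1 as a hydride and H5 following to O4 as a proton, largely after the saddle point. It judged the hydride only moderately strong, since the cyclopentadienyl ring carries no alkyl groups and the mesyl group on N6 draws electron density away. That same mesyl group made the proton on N5 more acidic, and the forecaster expected the stronger hydrogen bond to O4 to stabilise the saddle point. The arylthio groups on both flanking methylene groups, helped a little by the chlorines, seemed to activate C1 as an electrophile, though their bulk added some cost, and from a hydrogen-bonded encounter minimum this suggested a modest barrier. It judged the step slightly uphill, as the amido product gave up the stable metal-hydride arrangement, with donation from N5 and the sulfonamide and the new alcohol's hydrogen bond paying part of that back. For a near-thermoneutral step, the forecaster placed the saddle point central to slightly early for hydride transfer, with the metal-hydride bond only somewhat stretched and the forming carbon-hydrogen bond still long.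

What does the calculation find for the hydride? Ir7-H7 is 1.58 Å at the outset and 2.04 Å at the top, and C1-H7 is 1.19 Å at the top and 1.10 Å at the finish. And the proton? N5-H5 passes from 1.02 Å at the outset to 1.16 Å at the top, and at the finish O4-H5 measures 0.98 Å. What happens to the carbonyl? O4-C1 passes from 1.21 Å through 1.33 Å at the top to 1.41 Å. And the nitrogens on the metal? Ir7-N5 passes from 2.14 Å at the outset to 2.08 Å at the top and to 1.94 Å at the finish, and at the top Ir7-N6 stands at 2.07 Å; it is 2.12 Å at the outset and 2.02 Å at the finish. How do the moving hydrogens line up? The angle Ir7-H7-C1 is 148° at the top, and at the top the angle N5-H5-O4 comes to 165°. Where does that leave the saddle point? The hydride still bridges metal and carbon at the saddle point, nearer to carbon, while the proton is on the move. No length is given for O4-H5 at the saddle point, where the method is less sure. Now you can judge the forecast. For C1-H7 in the transition structure the guess stood at 1.45 Å, 0.26 Å too long. The forecast of 1.73 Å for Ir7-H7 at the transition state proved 0.31 Å too short.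

OrbMol v2 was fitted to ωB97M-V/def2-TZVPD; a small network trained at that level on like steps corrected the electronic energies. Electronic energies include no zero-point energy, while a hydrogen moves in this step. The measure is gas-phase electronic energy, from the first minimum. The path passes through a saddle point 19.9 kcal/mol above the start. Only one starting conformer and arrangement of the partners was followed. The forecast of 9.0 kcal/mol for the barrier ended up 10.9 kcal/mol too low. How does the finish compare? The second minimum sits 1.9 kcal/mol above the first. The forecast of 3.0 kcal/mol for the end minus the start was 1.1 kcal/mol too high.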